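How does this four-membered ring come apart, and how high is the barrier to it? Begin with what stands on the reacting atoms in the drawing: `C/C(c1ccncc1)=[C:5]1\[CH2:9][C:7](=O)[O:8]1>>CC(c1ccncc1)=[C:5]=[O:8].O=[C:7]=[CH2:9]`. The step drawn here, read from left to right, is a [2+2] cycloreversion of a 4-alkylidene beta-lactone to two ketenes.

Take the reactant, `C/C(=[C:5]1\[CH2:9][C:7](=O)[O:8]1)c1ccncc1`, atom by atom. Its ring has four members: C5, C9, C7 and O8. C5 is the ring carbon that carries the exocyclic double bond, and it bears no hydrogen. The other end of that double bond is an unlabelled carbon with two groups on it: a methyl group and a pyridine ring, joined through the ring carbon opposite the pyridine nitrogen. C9 is a methylene carbon with two hydrogens, and it stands between C5 and C7. C7 is the carbonyl carbon of the lactone: it bears an oxygen outside the ring by a double bond, and it is tied to O8 by a single bond. O8 is the ring oxygen, with single bonds to C5 and C7.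

All four ring bonds change. The ring is cut at two opposite bonds: C9-C5 breaks, and C7-O8 breaks. Each of the other two ring bonds stays in place and rises to a double bond, C9-C7 on one side and O8-C5 on the other.

The ring is gone, and two molecules stand in its place. In `CC(=[C:5]=[O:8])c1ccncc1`, C5 now bears O8 by a new double bond, beside the double bond to the carbon with the methyl group and the pyridine ring. In `[CH2:9]=[C:7]=O`, C7 now bears two double bonds, one to its carbonyl oxygen and a new one to C9, which still has its two hydrogens.

Both barriers count from the reactant at its lowest located minimum, at B3LYP-D3(BJ)/def2-SVP, with geometries and harmonic frequencies of that level, as an ideal gas at 298.15 K and 1 atm; in this class one molecule passes through the saddle point. From electronic to Gibbs free energy a barrier adds three changes: zero-point energy, thermal enthalpy, and entropy times minus the temperature. In electronic energy 46.5 kcal/mol, in free energy 43.3 kcal/mol: this reaction's correction comes to -3.2 kcal/mol. One molecule keeps its translation and nearly all its rotation: the entropy term alone comes to -0.8 kcal/mol. 55 reactions counted for the class: a median correction of -3.2 kcal/mol, four in five between -3.7 kcal/mol and -2.8 kcal/mol; here it lies inside that range. What to try on a further reaction of the class: take off 3.2 kcal/mol, allow a margin of 0.5 kcal/mol; at least four cases in five stayed inside that. Here: 46.5 kcal/mol less 3.2 kcal/mol leaves 43.3 kcal/mol, against 43.3 kcal/mol computed: 0.0 kcal/mol apart, inside the margin.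

How often such an estimate holds was counted on some computed cases of the class; for further cases it may hold less often.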